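`C[c:7]1[n:8][n:9][cH:4][n:5][n:10]1.C1CC1[CH:11]=[CH2:6]>>C[C@@:7]12[N:8]=[N:9][C@@H:4]([N:5]=[N:10]1)[CH2:6][C@H:11]2C1CC1`

`C[c:7]1[n:8][n:9][cH:4][n:5][n:10]1.COC(=O)[CH:11]=[CH2:6]>>COC(=O)[C@@H:11]1[C@:7]2(C)[N:8]=[N:9][C@@H:4]([N:5]=[N:10]2)[CH2:6]1`

The two reactions shown share their class: either one, taken from left to right as drawn, is a Diels-Alder reaction of an azine with an alkene or allene.

The single change between the two reactions is the group on C11: the cyclopropyl member carries a cyclopropyl ring there, the methoxycarbonyl member a methoxycarbonyl group. On the left-hand side of each reaction stand two molecules. One is common to both members: a six-membered ring of C7, N8, N9, C4, N5 and N10, with a methyl group on C7 and a hydrogen on C4. The other is an alkene with a double bond between C11 and the terminal methylene carbon C6. On the right-hand side of each reaction stands one bicyclic molecule, whose bridgeheads C7 and C4 are linked by three bridges of two atoms each: N8 and N9, N10 and N5, C11 and C6. In both members, C7-C11 and C4-C6 form as new bonds. C11-C6 drops to a single bond. The ring bonds C7-N8, C7-N10, N5-C4 and N9-C4 drop to single bonds, and N8-N9 and N10-N5 rise to double bonds. No pair of atoms bonded on the left-hand side comes apart. The changed group stands directly on an atom whose bonds change, on both sides: on an alkene carbon at the left, and on the bridge carbon bonded to C7 at the right.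

A difference of 1.0 kcal/mol or less is too close to call; above that, the lower reaction energy is the more negative or less positive one; either member's reaction energy is a difference between the separate, relaxed molecules of the two sides: right-hand side less left-hand side; the four numbers rest on the structures optimised in the gas phase; neither the kind of energy nor the level changes: each number is an electronic reaction energy at B3LYP-D3(BJ)/def2-SVP.

The cyclopropyl member's reaction energy in the gas phase amounts to -22.2 kcal/mol, the methoxycarbonyl member's to -21.0 kcal/mol: the cyclopropyl member is lower in reaction energy by 1.2 kcal/mol.

In a conductor-like polarizable continuum model of acetonitrile the reaction energy of the cyclopropyl member is -21.5 kcal/mol and that of the methoxycarbonyl member -19.9 kcal/mol: a difference of 1.6 kcal/mol, and the cyclopropyl member lies lower.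

The difference, the methoxycarbonyl member's reaction energy less the cyclopropyl member's, is itself a reaction energy: that of a formal exchange, the methoxycarbonyl member's reaction run forwards and the cyclopropyl member's run backwards.

The step from the gas phase to the conductor-like model of acetonitrile changes the reaction energy of the cyclopropyl member by +0.7 kcal/mol and that of the methoxycarbonyl member by +1.1 kcal/mol: the difference goes from +1.2 kcal/mol to +1.6 kcal/mol, a change of 0.4 kcal/mol.

In this class, where 319 pairs of 277 reactions are counted, 0.7 kcal/mol is the median size of a difference's change, 1.5 kcal/mol that of a reaction energy's shift; in eight pairs out of ten the change is 1.3 kcal/mol or less; ranking is possible in the gas phase for 233 pairs: in the conductor-like model of acetonitrile the ranking comes out the same in 207, opposite in none, too close to call in 26; this pair was itself counted for the class.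

For one more pair from the class, estimate the difference in the conductor-like model of acetonitrile by the one in the gas phase; eight times out of ten the two lie within 1.3 kcal/mol; in 207 of the 233 ranked pairs the lower member stays the same; one reaction energy alone shifts by 1.5 kcal/mol in the median, at least double the 0.7 kcal/mol of a difference; whether the continuum model is right in itself, these counts do not say.

This pair: a change of 0.4 kcal/mol in the difference, within the 1.3 kcal/mol that covers eight pairs in ten; the cyclopropyl member stays the lower member, in the gas phase and in the conductor-like model of acetonitrile.

How often such an estimate holds was counted on some computed cases of the class; for further cases it may hold less often.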